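`CN(C)C(=O)[CH:6]=[CH2:1].C[C:3](=[O:2])[O:9][OH:4]`

Five bonds have to be made or broken here, C1-O4, C6-O4 and H4-O2 made, O4-H4 and O4-O9 broken, and you can find every one of those atoms in the reaction as drawn: `CN(C)C(=O)[CH:6]=[CH2:1].C[C:3](=[O:2])[O:9][OH:4]>>CN(C)C(=O)[C@H:6]1[CH2:1][O:4]1.C[C:3]([OH:2])=[O:9]`. The step drawn here, read from left to right, is an epoxidation of an alkene by a peracid (the Prilezhaev reaction).

What are the two molecules? One is the alkene `CN(C)C(=O)[CH:6]=[CH2:1]`. C1 is a methylene end, with two hydrogens and a double bond to C6. C6 bears one hydrogen and the carbonyl carbon of the dimethylamide group. The other molecule is the peracid `C[C:3](=[O:2])[O:9][OH:4]`. C3 bears a methyl group, a double bond to O2 and a single bond to O9. O9 is joined to O4, and O4 carries H4 at the end of the chain.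

What happens at the alkene? C1-O4 forms and C6-O4 forms, so both carbons of the old double bond end up joined to the same oxygen, and C1-C6 drops to a single bond. What happens in the peracid? O4-O9 breaks, and that parts the two oxygens of the peroxide link. O4-H4 breaks as well, and H4-O2 forms. And at C3? O9-C3 rises to a double bond, and C3-O2 drops to a single bond. The methyl group on C3 and the dimethylamide group stay as drawn.

What is new on the product side? The epoxide `CN(C)C(=O)[C@H:6]1[CH2:1][O:4]1` holds a ring of C1, C6 and O4. That ring has three members. C1 still bears two hydrogens, C6 still bears its hydrogen and the dimethylamide group, and O4 now bears no hydrogen. Beside it stands acetic acid, `C[C:3](=[O:9])[OH:2]`, with the former H4 on O2.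

In this class two molecules meet at the saddle point; level, geometries and harmonic frequencies: B3LYP-D3(BJ)/def2-SVP; ideal gases, 298.15 K, 1 atm each; barriers count from the separated molecules. Added here are the changes in zero-point energy and thermal enthalpy and the entropy term, which is minus the temperature times the change in entropy. A correction of +11.1 kcal/mol leads from 13.0 kcal/mol in electronic energy to 24.1 kcal/mol in free energy. Two molecules become one unit at the saddle point, so free motion turns into vibration: the entropy term alone comes to +11.3 kcal/mol. Over 177 counted reactions of the class: a median of +10.8 kcal/mol, +10.2 kcal/mol to +11.8 kcal/mol for four in five; here it lies inside that range. What to try on a further reaction of the class: add 10.8 kcal/mol, allow a margin of 1.0 kcal/mol; at least four cases in five stayed inside that. Here: 13.0 kcal/mol plus 10.8 kcal/mol makes 23.8 kcal/mol, against 24.1 kcal/mol computed: 0.3 kcal/mol apart, inside the margin.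

How often such an estimate holds was counted on some computed cases of the class; for further cases it may hold less often.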